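I start with the two molecules as drawn. One partner is the azide `CC[N:3]=[N+:4]=[N-:8]`. N3 carries the ethyl group, N4 sits in the middle with the formal plus charge, and N8 is the bare terminal nitrogen with the formal minus charge. The other partner is `C[C:5](C)=[CH:9]OC(F)(F)F`. C5 carries two methyl groups. C9 carries one hydrogen and an oxygen, and that oxygen carries the trifluoromethyl group. The two ends of the azide differ. The two ends of the carbon-carbon double bond differ too. So two pairings exist, and I write both down.

One pairing is the methyl-bearing carbon at substituted nitrogen path: `CC[N:3]=[N+:4]=[N-:8].C[C:5](C)=[CH:9]OC(F)(F)F>>CC[N:3]1[N:4]=[N:8][C@@H:9](OC(F)(F)F)[C:5]1(C)C`. Here N3-C5 forms and N8-C9 forms. The ring carbon with the two methyl groups stands next to N3, and C9 stands next to N8. The other pairing is the methyl-bearing carbon at terminal nitrogen path: `CC[N:3]=[N+:4]=[N-:8].C[C:5](C)=[CH:9]OC(F)(F)F>>CC[N:3]1[N:4]=[N:8][C:5](C)(C)[C@H:9]1OC(F)(F)F`. Here N3-C9 forms and N8-C5 forms. Now C9 stands next to N3, and C5 stands next to N8. Each product is a ring of five atoms: N3, N4, N8, C5 and C9. On either path C5-C9 drops to a single bond, and so does N3-N4. The ethyl group stays on N3 in both rings. The trifluoromethyl group stays on its oxygen.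

I keep four questions open. How long are the new bonds at each saddle point? How far have they come? How high is each barrier? What reaction energy goes with each ring?

I take the pairing of N3 with C5 now. Which of its two new bonds is the tighter one? N8-C9 at the transition state of the methyl-bearing carbon at substituted nitrogen path, 2.12 Å, is shorter than N3-C5, 2.17 Å. Has one of them come further in bond order? I read progress from bond orders, and the bond orders are of Wiberg's kind, in the IAO basis, at B3LYP-D3(BJ)/def2-SVP. At the transition state of the methyl-bearing carbon at substituted nitrogen path, N8-C9 and N3-C5 are about equally far along.

Next comes the pairing of N3 with C9. Which new bond is the tighter one here? N3-C9 at the transition state of the methyl-bearing carbon at terminal nitrogen path, 2.16 Å, is longer than N8-C5, 2.12 Å.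

Where do the two saddle points stand on their paths? The transition state is early in both paths.

I turn to the energies. Here the level is ωB97M-V/def2-TZVP//B3LYP-D3(BJ)/def2-SVP in the gas phase, energies are told in electronic energy and a barrier is measured from the separated molecules, save where something else is named. How high is each barrier? From the methyl-bearing carbon at terminal nitrogen path to the methyl-bearing carbon at substituted nitrogen path the barrier in electronic energy above the separated molecules at ωB97M-V/def2-TZVP//B3LYP-D3(BJ)/def2-SVP in the gas phase goes up by 1.4 kcal/mol, from 21.4 kcal/mol to 22.8 kcal/mol. I can now place the two pairings against each other. The methyl-bearing carbon at terminal nitrogen path is favoured over the methyl-bearing carbon at substituted nitrogen path, of the paths computed.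

What sets the two saddle points apart? I go back to the forming bonds and compare their progress across the pairings. The two paths are about the same in the mean share of their change in bond order that the two forming bonds have made and the synchronicity, all at the transition state. What differs is the placing of the atoms: the carbon with two methyl groups meets N3 in one pairing and N8 in the other. I look at the two rings next. How do their reaction energies compare? The reaction energy in electronic energy between the separate, relaxed molecules of the two sides at ωB97M-V/def2-TZVP//B3LYP-D3(BJ)/def2-SVP in the gas phase on the methyl-bearing carbon at substituted nitrogen path, -30.5 kcal/mol, is higher than that on the methyl-bearing carbon at terminal nitrogen path, -36.8 kcal/mol.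

One look remains, at the two barriers from the geometry calculation. The barrier in electronic energy above the separated molecules at B3LYP-D3(BJ)/def2-SVP in the gas phase on the methyl-bearing carbon at substituted nitrogen path, 16.7 kcal/mol, is higher than that on the methyl-bearing carbon at terminal nitrogen path, 14.6 kcal/mol.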